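How high is the barrier of this step, if one saddle point can carry several numbers?

Begin with the drawing, before any number: `CC(C)(C)OC(=O)[CH:4]=[N+:3]=[N-:6].FC(F)(F)C[C:9]#[CH:5]>>CC(C)(C)OC(=O)[C@H:4]1[N:3]=[N:6][CH:5]=[C:9]1CC(F)(F)F`. C4 carries a hydrogen and the ester group with its tert-butyl end, and it is bonded to N3, the middle of the diazo unit, with N6 at the outer end. On the alkyne, C9 carries the trifluoroethyl group and C5 carries a hydrogen. Two bonds form, C4-C9 and N6-C5. C4-N3 drops to a single bond, and C5-C9 drops from a triple to a double bond. The product is a ring of five atoms: C4, N3, N6, C5 and C9.

The step drawn here, read from left to right, is a 1,3-dipolar cycloaddition of a diazo compound to an alkyne.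

What would someone with the structures alone have said? The forecaster judged this orientation the less natural one for a diazo compound bearing an ester. It argued that the group on C9 would polarise the alkyne only weakly and would mainly stand in the way of C4. The forecaster expected that obstacle and an electronic mismatch to push the barrier above that of the opposite orientation. The forecaster thought the ester should stay conjugated with the diazo carbon and ease the barrier a little. It expected a barrier typical of a dipole with one ester meeting a simple alkyne in the disfavoured sense. The forecaster reasoned that trading the triple bond and the cumulated dipole for two sigma bonds and a ring should release energy. It expected the ester's lost conjugation and the ring's eclipsing to take back part of that.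

Now to the calculation. From here on, unless the sentence names something else, read every energy as electronic energy at ωB97M-V/def2-TZVP on geometries from B3LYP-D3(BJ)/def2-SVP in the gas phase and every barrier as measured from the separated molecules. The calculation arrives at a 17.6 kcal/mol barrier above the separated molecules, in electronic energy at ωB97M-V/def2-TZVP//B3LYP-D3(BJ)/def2-SVP in the gas phase. The blind forecast of 22.0 kcal/mol for the barrier in electronic energy above the separated molecules at ωB97M-V/def2-TZVP//B3LYP-D3(BJ)/def2-SVP in the gas phase proved 4.4 kcal/mol too high.

The level of theory is the next thing to vary on these same geometries. One set of structures, the saddle point and the minima on both sides as optimised at B3LYP-D3(BJ)/def2-SVP, gives a barrier in electronic energy above the separated molecules in the gas phase of 12.4 kcal/mol at B3LYP-D3(BJ)/def2-SVP, 11.0 kcal/mol at B3LYP-D3(BJ)/6-31G(d), 16.8 kcal/mol at B3LYP-D3(BJ)/def2-TZVP, 15.6 kcal/mol at PBE0-D3(BJ)/def2-TZVP and 17.6 kcal/mol at ωB97M-V/def2-TZVP. Taken one at a time, in electronic energy in the gas phase, the change from B3LYP-D3(BJ)/def2-SVP to B3LYP-D3(BJ)/6-31G(d)//B3LYP-D3(BJ)/def2-SVP lowers the barrier, counted from the separated molecules, by 1.4 kcal/mol. Next, in electronic energy in the gas phase, the change from B3LYP-D3(BJ)/def2-SVP to B3LYP-D3(BJ)/def2-TZVP//B3LYP-D3(BJ)/def2-SVP raises the barrier, counted from the separated molecules, by 4.4 kcal/mol. Likewise, in electronic energy in the gas phase, the change from B3LYP-D3(BJ)/def2-SVP to PBE0-D3(BJ)/def2-TZVP//B3LYP-D3(BJ)/def2-SVP raises the barrier, counted from the separated molecules, by 3.2 kcal/mol.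

Two continuum models of each of two solvents come last. Going from the gas phase to a conductor-like polarizable continuum model of toluene at B3LYP-D3(BJ)/def2-SVP, in electronic energy, raises the barrier, counted from the separated molecules, by 1.5 kcal/mol. With the other model, going from the gas phase to the SMD (solvation model based on density) continuum model of toluene at B3LYP-D3(BJ)/def2-SVP, in electronic energy, raises the barrier, counted from the separated molecules, by 1.1 kcal/mol. Moving to the second solvent, going from the gas phase to a conductor-like polarizable continuum model of acetonitrile at B3LYP-D3(BJ)/def2-SVP, in electronic energy, raises the barrier, counted from the separated molecules, by 2.6 kcal/mol. With its other model, going from the gas phase to the SMD (solvation model based on density) continuum model of acetonitrile at B3LYP-D3(BJ)/def2-SVP, in electronic energy, raises the barrier, counted from the separated molecules, by 1.8 kcal/mol.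

Where does the step lead? The step leads to a -50.7 kcal/mol reaction energy between the separate, relaxed molecules of the two sides, in electronic energy at ωB97M-V/def2-TZVP//B3LYP-D3(BJ)/def2-SVP in the gas phase. The blind forecast of -45.0 kcal/mol for the reaction energy in electronic energy between the separate, relaxed molecules of the two sides at ωB97M-V/def2-TZVP//B3LYP-D3(BJ)/def2-SVP in the gas phase proved 5.7 kcal/mol too high. The path shows a -43.3 kcal/mol reaction energy between the minima at the two ends of the path, in electronic energy at ωB97M-V/def2-TZVP//B3LYP-D3(BJ)/def2-SVP in the gas phase. The path also shows a -39.8 kcal/mol reaction energy between the minima at the two ends of the path, in electronic energy at B3LYP-D3(BJ)/def2-SVP in the gas phase.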